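We put the reaction on the board as drawn: `C=[C:5]([C:1](C)=O)/[CH:2]=[CH:9]\O>>C=[C:5]=[CH:2][C@H:9](O)[C:1](C)=O`. Which carbon of the enol double bond, the one bearing the hydroxyl group or its neighbour next to the branching carbon, is most positive at the transition state of the three places? The reactant is a dienol with an acetyl group on the branching carbon of the diene; the product is an allene with a carbinol carbon that bears hydroxyl and acetyl. The acetyl group migrates: C1-C9 forms, C1-C5 breaks.

Reactant end of the path, transition state, product end: in that order, the labelled atoms' IAO charges, at B3LYP-D3(BJ)/def2-SVP, in e: C1 0.39, 0.34, 0.38; C5 -0.03, -0.04, 0.02; C2 -0.28, -0.08, -0.20; C9 0.11, 0.04, 0.06.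

C2 is the hydrogen-bearing carbon that links the enol carbon C9 to the branching carbon C5, and in the calculation C2 is more positive at the transition state than at either end of the path: by 0.20 e than at the reactant end, by 0.12 e than at the product end. Taken together, the labelled atoms bear less charge, whatever its sign, at the transition state than at either end of the path.

Again reactant end, transition state, product end of the path: the Wiberg orders (IAO basis, at B3LYP-D3(BJ)/def2-SVP) of the bonds that change: C1-C9 0.00, 0.49, 0.94; C1-C5 1.03, 0.47, 0.00; C5-C2 1.12, 1.33, 1.93; C9-C2 1.67, 1.15, 0.95.

The acetyl carbonyl carbon C1 is the atom that both of these bonds share, and we see that at the transition state the bonds that form or break have gone through about the same share of their change in bond order: 52% to 55%. The transition state has a single imaginary frequency of 894i cm-1; of the stretching of the two forming and breaking bonds in that mode C1-C5 makes up the largest share, 54%.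

On the board C2 has a single bond to C5 and a double bond to C9 on the left, and on the right it is an allene carbon with a single bond to the carbinol carbon. Reactant end of the path, transition state, product end: in that order, the sum of the Wiberg orders of the changing bonds that end at one atom: C2 (C5-C2 and C9-C2): 2.79, 2.48, 2.88, the transition state's the lowest of the three. Lowest at the transition state, by 0.10 or more against both ends, in 84, neither lowest nor highest by that much in 15, highest in 1: that is how the sum of the orders of an atom's changing bonds stands in every 100 labelled carbon and hydrogen atoms, in the steps computed for this set as this one was, that have two or more such bonds and are more positive at the transition state than at either end of the path; C2 is among the 84 with the lowest sum at the transition state.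

With C1, C5, C2 and C9 closing a ring of four atoms at the transition state, the migration of the acetyl group comes out with a barrier of 84.1 kcal/mol in electronic energy above the minimum at the reactant end of the path at ωB97M-V/def2-TZVP//B3LYP-D3(BJ)/def2-SVP in the gas phase.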